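In `CCCc1ccc(/[N:3]=[CH:1]/[C:9](C)=[N+:8]=[N-:7])cc1>>CCCc1ccc(-[n:3]2[cH:1][c:9](C)[n:8][n:7]2)cc1` the one bond that has to be made is N3-N7, and the drawing marks no bond as broken. As drawn, from left to right, this step is a ring closure of an alpha-diazoimine to a 1,2,3-triazole.

The molecule on the left is an open chain attached to a benzene ring. That ring carries a propyl chain and, para to it, the imine nitrogen N3. N3 is doubly bonded to C1, which bears one hydrogen. C1 is singly bonded to C9, the diazo carbon, which also bears a methyl group and is doubly bonded to N8. N8 has a formal positive charge and is doubly bonded to the terminal atom N7, which has a formal negative charge. N3 and N7 stand at the two ends of this five-atom chain.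

The molecule on the right is a five-membered ring in which the atoms run N3, C1, C9, N8, N7 and back to N3. The new N3-N7 bond closes it. N3 has three neighbours in this structure: the benzene ring, C1 and N7. N7 has two, N3 and N8, and carries no substituent. The three nitrogens stand side by side, and the product is drawn with no formal charges. Written with alternating single and double bonds, the ring shows that N3-C1 drops to a single bond. In the same drawing, C1-C9 rises to a double bond and C9-N8 drops to a single bond.

Each reaction energy is taken between the minima at the two ends of the path; the comparison is of electronic energies in the gas phase; only the level of the energy changes: the geometries are those of B3LYP-D3(BJ)/def2-SVP. This step's reaction energy is -20.5 kcal/mol at B3LYP/def2-SVP and -21.4 kcal/mol at B3LYP-D3(BJ)/def2-SVP; the shift is -0.9 kcal/mol. Over 38 counted steps of this class, the median shift is -0.9 kcal/mol, with eight of ten between -1.2 kcal/mol and -0.9 kcal/mol; this step is among those counted and lies at the upper end of that span. As to a further step of the class, the estimate of the reaction energy at B3LYP-D3(BJ)/def2-SVP is the value at B3LYP/def2-SVP less 0.9 kcal/mol, allowing 0.3 kcal/mol, as far as that span reaches from the median; the margin tells how well the one level can stand in for the other in this class, not how accurate either is. Worked on this step, -20.5 kcal/mol less 0.9 kcal/mol makes -21.4 kcal/mol: the value at B3LYP-D3(BJ)/def2-SVP, to the tenth.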